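Let us start with what is drawn on the board. The reactant is `[H]/N=[C:5](/[CH:2]=[C:9](N)N)[CH2:1]C`. C5 is the imine carbon: it carries the nitrogen with its hydrogen, the ethyl group through C1, and the bridging carbon C2. C2 bears one hydrogen and is doubly bonded to C9, and C9 carries two amino groups. The product is `C[CH2:1][C:9](N)(N)[CH:2]=[C:5]=N`. There the ethyl group sits on C9, which is now saturated, while C5 stands between two double bonds, one to C2 and one to nitrogen.

So the bookkeeping is short. C1-C5 breaks and C1-C9 forms. C5-C2 rises to a double bond and C9-C2 drops to a single bond. The reacting atoms C1, C5, C2 and C9 form a ring of four atoms at the transition state.

What would one anticipate from the structures alone? The forecaster reasoned that a saturated migrating carbon has no orbital able to bind both partners comfortably, so the barrier should be large. The forecaster judged the reactant to be stabilised by delocalisation between the diaminoalkene and the imine, and it thought that the product gives this up and pays for a cumulene. The step was therefore expected to cost energy, and its transition state was expected to come late, close to the product. The forecaster argued that breaking and making are coupled through one sliding pi system, so the two bonds should advance together. It expected a single saddle with no intermediate on the way.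

Now we walk the path from the reactant end. Two conventions before any number goes on the board: energies are given in electronic energy at B3LYP-D3(BJ)/def2-SVP in the gas phase, unless something else is named, and a barrier is counted from the minimum at the reactant end of the path. Also, by bond order is meant the Wiberg bond order in the IAO basis.

We watch C1 and its two partners, C5 and C9, at a point on the way up to the saddle: 26% into the stretch of the path in which the bonds change, the electronic energy at B3LYP-D3(BJ)/def2-SVP in the gas phase stands at 69.9 kcal/mol above the minimum at the reactant end of the path; C1-C9 is 2.45 Å long (bond order 0.08), C1-C5 is 2.01 Å long (0.66).

Where does the top lie? At the saddle point itself the calculation gives a barrier of 78.3 kcal/mol in electronic energy above the minimum at the reactant end of the path at B3LYP-D3(BJ)/def2-SVP in the gas phase. A single-point energy on the same geometry yields a barrier of 82.9 kcal/mol in electronic energy above the minimum at the reactant end of the path at ωB97M-V/def2-TZVP//B3LYP-D3(BJ)/def2-SVP in the gas phase. On the height, the blind forecast of 48.0 kcal/mol for the barrier in electronic energy above the minimum at the reactant end of the path at B3LYP-D3(BJ)/def2-SVP in the gas phase lies 30.3 kcal/mol under the calculated value.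

Next we ask where on the stretch this saddle sits. The transition state lies at 45% of the stretch of the path in which the bonds change. As for its position, the blind forecast that the transition state would be late does not hold: judged by how far the bond changes have come, the transition state is central.

How do the two bonds to C1 compare along the way? C1-C5 reaches half of its change at 36% of the stretch of the path in which the bonds change. C1-C9 reaches half of its change at 58% of that stretch. The sequence: the blind forecast that the two bonds would change together along the path has the numbers leaning against it: they put the breaking of C1-C5 ahead of the forming of C1-C9, though not by enough on every measure for a firm call.

Then the shape of the path as a whole. The forecast that the path would run in one stage holds: along the path the bonds change in one stage.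

Finally we look at the same three atoms close to the product end of the stretch, where the ethyl carbon has changed partners: 96% into the stretch of the path in which the bonds change, the electronic energy at B3LYP-D3(BJ)/def2-SVP in the gas phase stands at 45.5 kcal/mol above the minimum at the reactant end of the path; C1-C9 is 1.84 Å long (bond order 0.85), C1-C5 is 2.57 Å long (0.01).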